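Start with the ring of atoms in which the bonds change, and take the reaction as drawn: `CC(=O)[C:9]1=[CH:6][CH2:1][O:5][S@@:3](=O)[CH2:4]1>>CC(=O)[C:9]([CH:6]=[CH2:1])=[CH2:4].O=[S:3]=[O:5]`. The step drawn here, read from left to right, is a retro-hetero-Diels-Alder loss of sulfur dioxide from a sultine to a diene.

What is the starting molecule? The sultine `CC(=O)[C:9]1=[CH:6][CH2:1][O:5][S@@:3](=O)[CH2:4]1` is a six-membered ring, and you walk round it as C9, C6, C1, O5, S3, C4 and back to C9. Two ring atoms are not carbon: O5 and S3, which are bonded to each other. C9 and C6 carry the ring's carbon-carbon double bond. C1 and C4 are methylene carbons, C1 bonded to O5 and C4 bonded to S3.

What sits on these atoms? S3 bears a second oxygen outside the ring, double-bonded to it, and S3 is a stereocentre as drawn. C9 bears an acetyl group, whose carbonyl carbon is attached directly to the ring's double bond. C6 bears one hydrogen. The acetyl group is the one carbon substituent on the ring.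

Which bonds go? Two bonds break: C4-S3 and C1-O5. These are the two links between the sulfur-oxygen unit and the carbon chain. The drawing shows no new bond between atoms that were apart.

What becomes of the pieces of the ring? S3 and O5 stay bonded and leave as sulfur dioxide, `O=[S:3]=[O:5]`. O5-S3 rises to a double bond, and S3 now carries two alike oxygens, so it is a stereocentre no longer. The four carbons remain as a chain, C4, C9, C6, C1, and this chain is the diene `[CH2:1]=[CH:6][C:9](=[CH2:4])C(C)=O`. C4-C9 rises to a double bond, C6-C1 rises to a double bond, and C9-C6 drops to a single bond. The two methylene carbons, C4 and C1, are now the ends of the diene. The acetyl group stays on C9, an inner carbon of the diene.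

The transition state is exo, with the reacting atoms forming a ring of six atoms. How far have the two breaking bonds come at that saddle point, and where does this step stand among its like?

At B3LYP-D3(BJ)/def2-SVP in the gas phase: electronic energies, counted from the minimum at the reactant end of the path; a bond's progress is the share made of its change in Wiberg bond order between the path's two ends. 21.5 kcal/mol is the barrier, +8.9 kcal/mol the reaction energy. The saddle point in numbers: C4-S3 2.32 Å (bond order 0.40) and C1-O5 2.00 Å (bond order 0.37). The 276 steps of its class, computed alike, have a median of 55% for how far the two breaking bonds have come at the saddle point, and eight of ten lie between 53% and 57%; here it is 57% on the mean: this step lies at the upper edge of that span, within a point of its end. Halved at the median of their reaction energies, +7.3 kcal/mol, these steps show a median of 54% at the saddle points of the less uphill half and of 56% in the other half: in this class the bonds have come less far at the saddle points of the less uphill steps; this step is of the more uphill half. Beside two other classes computed alike, from the most downhill on, each with its median reaction energy and the median of how far the bonds have come at its saddle points: 76 steps of the kind a diimide reduction of an alkyne: -89.2 kcal/mol, 16%; 32 steps of the kind a 1,3-dipolar cycloaddition of a nitrone to a thiocarbonyl group: -15.2 kcal/mol, 34%; this step's own class, 276 steps: +7.3 kcal/mol, 55%. A next step of this step's class has 2 points to allow for around the class's median: eight of ten or more of its steps keep within that; less far the less uphill that next step is.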